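`C[C:5]#[N+:3][S-:9].C[C:1](C)=[CH:7]C1CC1`

What happens to this reaction when the methyl group on C5 is replaced by a difluoromethyl group?

Let us start with the drawings. In `C[C:5]#[N+:3][S-:9]` the atoms run C5, N3, S9 in a line, and C5 carries the methyl group. In `FC(F)[C:5]#[N+:3][S-:9]` the same carbon carries the difluoromethyl group. Both members share the partner `C[C:1](C)=[CH:7]C1CC1`, where C1 bears two methyl groups and C7 bears a hydrogen and a cyclopropyl ring. Two bonds form, C5-C7 and S9-C1. The varied group therefore stands directly on an atom that takes on a new bond.

The forecaster reasoned that the two methyl groups and the cyclopropyl ring would push electron density into the double bond. It reasoned that the electrophilic character of C5 would then govern the pairing. The forecaster expected the difluoromethyl group to pull electron density away and make C5 a better electrophile. The forecaster expected a methyl group to do the opposite. The forecaster concluded that the difluoromethyl member would have the lower barrier, and it guessed a definite size for the gap.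

Barriers are counted from the separated molecules; unless something else is named they are given in electronic energy, in the gas phase, at ωB97M-V/def2-TZVP//B3LYP-D3(BJ)/def2-SVP. On the order of the two members, the blind forecast that the difluoromethyl member would have the lower barrier holds: the barrier in electronic energy above the separated molecules at ωB97M-V/def2-TZVP//B3LYP-D3(BJ)/def2-SVP in the gas phase for the difluoromethyl member, 7.1 kcal/mol, is lower than that for the methyl member, 12.2 kcal/mol. The blind forecast of 2.5 kcal/mol for the gap by which the difluoromethyl member would lie below the other, both barriers taken in electronic energy above the separated molecules at ωB97M-V/def2-TZVP//B3LYP-D3(BJ)/def2-SVP in the gas phase, came out 2.6 kcal/mol too small. Going from one member to the other, the barrier in electronic energy above the separated molecules at ωB97M-V/def2-TZVP//B3LYP-D3(BJ)/def2-SVP in the gas phase of the methyl member lies 5.1 kcal/mol above that of the difluoromethyl member.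

Now look at each transition state, starting at the varied carbon, with C5-C7. The optimised structures have 2.23 Å for C5-C7 and 3.02 Å for S9-C1 at the transition state of the difluoromethyl member, beside 2.22 Å for C5-C7 and 2.81 Å for S9-C1 at the transition state of the methyl member. One convention for what comes next: the bond orders are of Wiberg's kind, in the IAO basis, at B3LYP-D3(BJ)/def2-SVP. The two members are about the same in the C5-C7 distance and the mean share of their change in bond order that the two forming bonds have made, all at the transition state. Then the far end of the new ring: S9-C1 at the transition state of the difluoromethyl member, 3.02 Å, is longer than that bond at the transition state of the methyl member, 2.81 Å.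

How evenly do the two bonds change? The synchronicity at the transition state of the methyl member, 0.90, is larger than that at the transition state of the difluoromethyl member, 0.81. And the position along the path? The transition state is early in both members. Where does the step end? The reaction energy in electronic energy between the separate, relaxed molecules of the two sides at ωB97M-V/def2-TZVP//B3LYP-D3(BJ)/def2-SVP in the gas phase for the methyl member, -49.5 kcal/mol, is higher than that for the difluoromethyl member, -60.9 kcal/mol.

Does the S9-C1 distance at the transition state go along with the barrier here?

In this pair the lower barrier in electronic energy above the separated molecules at ωB97M-V/def2-TZVP//B3LYP-D3(BJ)/def2-SVP in the gas phase goes with the longer S9-C1 distance at the transition state.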